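Let us begin with what the forecaster could see: the structures, the bonds that change, the level and the medium. No number of the calculation reached it. We put the same drawing on our board: `[CH2:4]=[O+:9][O-:8].C1COC(C[OH:6])O1>>C1COC(C[O:6][CH2:4][O:9][OH:8])O1`. The step drawn here, read from left to right, is a gas-phase addition of the O-H bond of a single water or alcohol molecule across a carbonyl oxide. Partner A is `[CH2:4]=[O+:9][O-:8]`, which bears C4, O8 and O9, and partner B is `[OH:6]CC1OCCO1`, which bears H6 and O6. Reading the drawing, we find the hydroxyl group of partner B on a methylene carbon, and that carbon hangs on a five-membered ring holding two oxygens. In partner A, C4 is double-bonded to O9, which carries O8. C4-O6 forms, O8-H6 forms and O6-H6 breaks, while C4-O9 drops to a single bond.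

Now we follow the forecaster's reasoning. The forecaster pictured O6 attacking C4 with H6 passing over to O8. The forecaster assumed that the complex of the two partners would already hold H6 near O8 and O6 near C4. It expected the main cost of reaching the transition state to be the bending of the carbonyl oxide framework. The forecaster concluded that the barrier above that complex should be low. The forecaster reasoned that a low barrier and a strongly exothermic step should place the transition state early on the path. It expected C4-O6 to be still long there, with C4 only starting to pyramidalize. It expected H6 to stand partway across to O8.

Let us take the saddle point itself. The calculation finds a single imaginary frequency of 330i cm-1, and the path runs in one stage. Which bonds carry that motion? Of the stretching of the three forming and breaking bonds in the imaginary mode, C4-O6 makes up 41%. Of the stretching of the three forming and breaking bonds in the imaginary mode, O8-H6 makes up 50%.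

Next comes the energy of the step. Energies are given in electronic energy at ωB97M-V/def2-TZVP//B3LYP-D3(BJ)/def2-SVP in the gas phase, unless something else is named, and a barrier is counted from the complex of the two partners. Across the whole path we write down a -40.8 kcal/mol reaction energy in electronic energy between the minima at the two ends of the path at ωB97M-V/def2-TZVP//B3LYP-D3(BJ)/def2-SVP in the gas phase. What does the saddle point cost each partner? The electronic distortion energy of partner A at B3LYP-D3(BJ)/def2-SVP in the gas phase, 11.3 kcal/mol, is larger than that of partner B, 8.2 kcal/mol. Against that stands an electronic interaction energy of -30.4 kcal/mol between the two distorted partners at the transition state at B3LYP-D3(BJ)/def2-SVP in the gas phase. Which pairing of frontier orbitals lies closer? The gap from the HOMO of partner B to the LUMO of partner A at B3LYP-D3(BJ)/def2-SVP, 4.4 eV, is smaller than the gap from the HOMO of partner A to the LUMO of partner B at B3LYP-D3(BJ)/def2-SVP, 8.1 eV. For the climb itself, the calculation gives a 4.5 kcal/mol barrier in electronic energy above the complex of the two partners at ωB97M-V/def2-TZVP//B3LYP-D3(BJ)/def2-SVP in the gas phase. The blind forecast of 4.0 kcal/mol for the barrier in electronic energy above the complex of the two partners at ωB97M-V/def2-TZVP//B3LYP-D3(BJ)/def2-SVP in the gas phase was 0.5 kcal/mol too low, which counts as a hit.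

We turn to the geometry of the saddle point. The optimised structure has C4-O6 at 2.07 Å at the transition state. The forecast of 1.98 Å for C4-O6 was 0.09 Å too short, which counts as a hit. On the other side of the ring of reacting atoms, we read O8-H6 at 1.51 Å. The forecast of 1.45 Å for O8-H6 was 0.06 Å too short, which counts as a hit. The bond that H6 is leaving starts from O6-H6 at 0.99 Å at the reactant end of the path and stands at O6-H6 at 1.06 Å at the transition state.

How far has each bond come? For that question we need one more convention: charges are IAO charges and bond orders are Wiberg bond orders in the IAO basis, at B3LYP-D3(BJ)/def2-SVP. At the saddle point we read C4-O6 with a bond order of 0.30 at the transition state, O8-H6 with a bond order of 0.25 and O6-H6 with a bond order of 0.63. Inside partner A, the calculation has C4-O9 with a bond order of 1.47. Set against the two ends of the path, C4-O6 has made 30% of its change in bond order. On the hydrogen's side, O8-H6 has made 15% of its change in bond order, and O6-H6 has made 15% of its change in bond order. The three forming and breaking bonds have made 20% of their change in bond order on average. As to where the saddle point stands on the path, the blind forecast that the transition state would be early holds: this is an early transition state.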